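`Clc1ccccc1-[c:5]1[n:4][n:6][cH:10][n:3][n:9]1.CO[C:8]#[CH:7]>>CO[C:8]1=[CH:7][C@:5]2(c3ccccc3Cl)[N:4]=[N:6][C@H:10]1[N:3]=[N:9]2`

`Br[c:5]1[n:4][n:6][cH:10][n:3][n:9]1.CO[C:8]#[CH:7]>>CO[C:8]1=[CH:7][C@:5]2(Br)[N:4]=[N:6][C@H:10]1[N:3]=[N:9]2`

Read from left to right, both reactions drawn here are of one class: each is a Diels-Alder reaction of an azine with an alkyne.

One group separates the two reactions: on C5 of the azine, the 2-chlorophenyl member carries a 2-chlorophenyl group and the bromo member a bromine atom. All other atoms in the drawings are the same in both members. Each azine is a six-membered ring of four nitrogen atoms and two carbon atoms. Round the ring the atoms run C5, N4, N6, C10, N3, N9, with hydrogen on C10, so two nitrogen atoms separate C5 from C10 on either side. In the 2-chlorophenyl group, one ring carbon is bonded to C5, and the chlorine stands on the ring carbon next to it. The alkyne in both members is methoxyethyne, with the methoxy group on C8 and hydrogen on C7. Two bonds form, C5-C7 and C10-C8, and no bond breaks as drawn. The changed group sits directly on C5, an atom that gains a bond. C7-C8, a triple bond in the alkyne, is a double bond in the product. Each product is a bicycle in which C5 and C10 are joined by three bridges of two atoms each: N4-N6, N3-N9 and C7-C8. N4-N6 and N3-N9 are drawn there as double bonds, and C5-N4, C5-N9, N6-C10 and N3-C10 as single bonds. All four nitrogen atoms remain in the product.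

Gaps of 1.0 kcal/mol or less are left uncalled; one set of geometries, from B3LYP-D3(BJ)/def2-SVP, serves both levels; the zero of both barriers is the separated molecules; all barriers here are electronic energies in the gas phase.

The barriers at B3LYP-D3(BJ)/def2-SVP are 10.8 kcal/mol for the 2-chlorophenyl member and 12.3 kcal/mol for the bromo member; between the two lies a gap of 1.5 kcal/mol, the 2-chlorophenyl member being the lower.

At ωB97M-V/def2-TZVP, the 2-chlorophenyl member has a barrier of 15.6 kcal/mol and the bromo member one of 15.9 kcal/mol: the two lie 0.3 kcal/mol apart, too close to call.

Set against B3LYP-D3(BJ)/def2-SVP, ωB97M-V/def2-TZVP moves the 2-chlorophenyl member's barrier by +4.8 kcal/mol and the bromo member's by +3.6 kcal/mol; the gap between the two, counted as the bromo member's barrier less the 2-chlorophenyl member's, changes from +1.5 kcal/mol to +0.3 kcal/mol, by 1.2 kcal/mol.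

Taking the counted pairs of the class together, 100 pairs of 84 reactions, barriers move by 4.1 kcal/mol in the median, gaps by 0.5 kcal/mol, each taken without its sign; in eight of ten pairs the gap moves by 1.2 kcal/mol at most; of the 46 pairs whose gap is called at B3LYP-D3(BJ)/def2-SVP, the order at ωB97M-V/def2-TZVP is the same in 39, the reverse in none and too close to call in 7; this pair is among those counted.

If a further pair of this class is in question, the gap at B3LYP-D3(BJ)/def2-SVP stands for the gap at ωB97M-V/def2-TZVP, give or take 1.2 kcal/mol in eight cases of ten; a single barrier is another matter: its median move, 4.1 kcal/mol, is at least twice the gap's, 0.5 kcal/mol; what is counted is what the change of level does to a pair's gap, not the error of either level.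

This pair's gap moves by 1.2 kcal/mol, within the allowance of 1.2 kcal/mol; the 2-chlorophenyl member has the lower barrier at B3LYP-D3(BJ)/def2-SVP; at ωB97M-V/def2-TZVP the two are too close to call.

How often such an estimate holds was counted on some computed cases of the class; for further cases it may hold less often.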